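On seeing the two structures, the forecaster thought of a cycloaddition in which a five-membered ring with one oxygen atom serves as the diene and an alkene bearing an amide group serves as the dienophile. The drawn reaction is `CO[c:9]1[cH:5][cH:4]o[cH:1]1.NC(=O)[CH:8]=[CH2:2]>>CO[C:9]1=[CH:5][C@H:4]2O[C@@H:1]1[C@@H:8](C(N)=O)[CH2:2]2`, and partner A is `CO[c:9]1[cH:5][cH:4]o[cH:1]1`, which bears C1, C4, C5 and C9, and partner B is `[CH2:2]=[CH:8]C(N)=O`, which bears C2 and C8. Two bonds form, C4-C2 and C1-C8. In the drawn structures C4-C5 drops to a single bond, C9-C1 drops to a single bond, C2-C8 drops to a single bond, and C5-C9 rises to a double bond. The methoxy group stands on C9, next to C1, and the amide group stands on C8, while C2 is a methylene end. The reacting atoms form a ring of six atoms at the transition state, which is endo and has the amide carbonyl group s-cis to the reacting C2-C8 double bond.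

The forecaster reasoned that using the cyclic conjugated ring as a diene would cost it stabilisation, and that this cost should keep the barrier above that of an open-chain diene. It reasoned that the methoxy group would push electron density into the diene and so should help the meeting with the dienophile. The forecaster judged the amide group to be only a moderate acceptor, so that the activation was expected to stay appreciable. It thought that the methoxy group would polarise the diene only mildly, since that group is joined to the carbon next to C1 and lies away from C4. The guessed barrier was expected to reflect these opposing influences.

For the geometry, the forecaster argued that the bond to the unsubstituted methylene end should be the shorter of the two new bonds, and that the bond to the amide-bearing carbon should be the longer one. It reasoned that the methoxy group next to C1 would strengthen the diene's reach at C1, so that the difference between the two lengths was expected to stay mild. As to position along the path, the forecaster concluded that the transition state should be central, because the ring's stabilisation would have to be partly given up while the new bonds would still be long.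

The discussion now turns to the optimised saddle point, beginning with its geometry. The methylene end of partner B approaches the diene with C4-C2 measuring 1.99 Å at the transition state. For this contact, the forecast of 2.17 Å for C4-C2 came out 0.18 Å too long. At the amide-bearing carbon the optimised structure has C1-C8 measuring 2.34 Å. The forecast of 2.35 Å for C1-C8 came out 0.01 Å too long, which counts as a hit. The saddle point is characterised by a single imaginary frequency of 507i cm-1.

How the electrons have moved at this geometry needs a convention: charges are IAO charges and bond orders are Wiberg bond orders in the IAO basis, at B3LYP-D3(BJ)/def2-SVP. In the calculation, partner A has given up 0.16 e of charge at the transition state. The frontier orbitals give the setting for this transfer: the gap from the HOMO of partner B to the LUMO of partner A at B3LYP-D3(BJ)/def2-SVP, 7.2 eV, is larger than the gap from the HOMO of partner A to the LUMO of partner B at B3LYP-D3(BJ)/def2-SVP, 4.7 eV.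

How high is the saddle point? A convention comes before any value: energies are given in electronic energy at B3LYP-D3(BJ)/def2-TZVP//B3LYP-D3(BJ)/def2-SVP in the gas phase, unless something else is named, and a barrier is counted from the separated molecules. With the basis set of the geometry optimisation, the computed decomposition states that the 20.9 kcal/mol of electronic energy to distort partner A, the 11.7 kcal/mol of electronic energy to distort partner B and the electronic interaction energy of -23.4 kcal/mol between them add up to the barrier of 9.2 kcal/mol in electronic energy above the separated molecules at B3LYP-D3(BJ)/def2-SVP in the gas phase. The refined single-point energies yield a barrier of 13.8 kcal/mol in electronic energy above the separated molecules at B3LYP-D3(BJ)/def2-TZVP//B3LYP-D3(BJ)/def2-SVP in the gas phase. Regarding the height of the saddle point, the blind forecast of 16.0 kcal/mol for the barrier in electronic energy above the separated molecules at B3LYP-D3(BJ)/def2-TZVP//B3LYP-D3(BJ)/def2-SVP in the gas phase came out 2.2 kcal/mol too high. The cycloadduct `COC1=C[C@@H]2C[C@H](C(N)=O)[C@H]1O2` is reached with a -12.0 kcal/mol reaction energy in electronic energy between the separate, relaxed molecules of the two sides at B3LYP-D3(BJ)/def2-TZVP//B3LYP-D3(BJ)/def2-SVP in the gas phase.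

What remains is the place of the saddle point along the path. In terms of bond orders, C4-C2 has made 52% of its change in bond order at the transition state, and C1-C8 has made 34% of its change in bond order. The calculation further states that on average the two forming bonds stand at 43% of their change in bond order, and along the path the bonds change in one stage. On the question of position, the blind forecast that the transition state would be central holds: this is a central transition state. With the geometries unchanged, a better level, ωB97M-V/def2-TZVP, gives this step a barrier of 13.9 kcal/mol and a reaction energy of -21.1 kcal/mol.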